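`N#C[C:9]([CH:5]=[CH2:7])=[CH2:3].C[C:2](c1ccco1)=[S:4]>>C[C@:2]1(c2ccco2)[CH2:7][CH:5]=[C:9](C#N)[CH2:3][S:4]1`

`N#C[C:9]([CH:5]=[CH2:7])=[CH2:3].C[C:2](C1CC1)=[S:4]>>C[C@:2]1(C2CC2)[CH2:7][CH:5]=[C:9](C#N)[CH2:3][S:4]1`

Each of the two reactions drawn here, read from left to right, is a hetero-Diels-Alder reaction of a diene with a thiocarbonyl compound.

One thing differs between the two drawings: the group on C2. In the 2-furyl member that carbon carries a 2-furyl group, a five-membered ring with one oxygen, attached through the ring carbon beside the oxygen; in the cyclopropyl member it carries a cyclopropyl group, a three-membered carbon ring. Everything else is shared. The diene in both is the same molecule, a butadiene with a cyano group on C9; its chain runs C3, C9, C5, C7, with C3 and C7 as the two methylene ends. The partner in each is a thioketone: C2 is double-bonded to the sulfur S4 and also bears a methyl group. Two bonds form in each reaction, C7-C2 and C3-S4. No bond breaks outright. C2-S4, C7-C5 and C9-C3 each drop to a single bond, and C5-C9 rises to a double bond. The changed group sits directly on a reacting atom, C2, the carbon that takes the new bond to C7. Each product is a six-membered ring of S4, C2, C7, C5, C9 and C3 with a double bond at C5-C9. The cyano group stays on C9, and C2 ends up as a ring carbon beside sulfur, holding the methyl group and the changed group.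

Every barrier below is computed at B3LYP-D3(BJ)/def2-SVP in the gas phase; for either member a barrier is the height above the separated molecules; no structure is optimised anew for the other kind of energy: geometries and harmonic frequencies are those of B3LYP-D3(BJ)/def2-SVP; which barrier is the lower is said only for gaps over 1.0 kcal/mol; a free energy here means 298.15 K and an ideal gas at 1 atm for every molecule; from two separated molecules a barrier in free energy also counts the free motion that is lost when the two move as one at the saddle point, which the electronic energy leaves out. In electronic energy, the 2-furyl member has a barrier of 3.7 kcal/mol and the cyclopropyl member one of 7.9 kcal/mol; the gap is 4.2 kcal/mol, and the lower barrier is the 2-furyl member's. In free energy one finds a barrier of 19.2 kcal/mol for the 2-furyl member and of 22.5 kcal/mol for the cyclopropyl member; the 2-furyl member's is the lower by 3.3 kcal/mol. The change from electronic energy to free energy moves the 2-furyl member's barrier by +15.5 kcal/mol and the cyclopropyl member's by +14.6 kcal/mol; the gap, the cyclopropyl member's barrier less the 2-furyl member's, goes from +4.2 kcal/mol to +3.3 kcal/mol: a move of 0.9 kcal/mol. Across 80 counted pairs of 107 reactions in this class, a gap moves by 0.2 kcal/mol in the median where a barrier moves by 14.8 kcal/mol (sizes alone), and by 0.6 kcal/mol or less in eight pairs of ten; 57 of the pairs have a gap that is called in electronic energy: in free energy the order is kept in 54 of these, turned round in none and too close to call in 3; the class's count takes in this pair too. As for a further pair of this class, the gap in free energy is usually found within 0.6 kcal/mol of the gap in electronic energy; the barriers themselves move at least twice as far: 14.8 kcal/mol in the median against 0.2 kcal/mol; how true the harmonic treatment is lies outside these numbers. The gap of this pair moves by 0.9 kcal/mol, which lies beyond the 0.6 kcal/mol that covers eight cases of ten; the 2-furyl member has the lower barrier in electronic energy and in free energy alike: the order holds.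

How often such an estimate holds was counted on some computed cases of the class; for further cases it may hold less often.

Outside that comparison, on the same geometries, the more reliable ωB97M-V/def2-TZVP gives electronic barriers of 10.7 kcal/mol for the 2-furyl member and 14.5 kcal/mol for the cyclopropyl member.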